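`C/[C:4](=[N:3]\N)[C:1](=O)[NH:7]O`

Which ring of atoms do the bonds change in? At the saddle point the reacting atoms form a ring of four atoms, N7, C4, N3 and C1, and you can find all four in the reaction as drawn: `C/[C:4](=[N:3]\N)[C:1](=O)[NH:7]O>>C[C:4]1([NH:7]O)[N:3](N)[C:1]1=O`. In this step two carbon-nitrogen bonds form, a carbon-nitrogen bond breaks and a carbon-nitrogen double bond becomes a single bond; the steps of its class, steps that start from one molecule, taken from a public data set and computed anew, all share this pattern of bonds between the same elements. In the steps of one class the same bonds change and the same ones share an atom; the members have at most 10 non-hydrogen atoms.

What is the reactant? It is an open-chain hydrazone that also carries a hydroxamic acid group. C4 bears a methyl group, is double-bonded to N3 and is joined to the carbonyl carbon C1. N3 bears an amino group. C1 holds its carbonyl oxygen and N7, and N7 bears one hydrogen and a hydroxyl group.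

What happens to these atoms? The N7-C1 bond breaks and the N7-C4 bond forms. The C1-N3 bond forms, and the C4-N3 bond drops to a single bond.

And what is new in the product? It has a three-membered ring of C1, N3 and C4. In that ring, C1 is a carbonyl carbon bonded to N3, N3 bears the amino group, and C4 bears the methyl group and N7, with its hydrogen and hydroxyl group.

In this class one molecule passes through the saddle point; its barriers here are measured from the minimum at the reactant end of the path, at B3LYP-D3(BJ)/def2-SVP, gas phase, on that level's own geometries and harmonic frequencies. No vibration is ever at rest; what all of them keep at absolute zero is the zero-point energy, and its change enters the barrier. With zero-point energy the barrier of this step reads 89.0 kcal/mol, in electronic energy 91.1 kcal/mol: they differ by the correction, -2.1 kcal/mol. 97 steps of the class are counted: their median correction is -1.9 kcal/mol, and four of five run from -3.4 kcal/mol to -1.0 kcal/mol; this step's correction lies inside that range. An estimate for a further step of the class: its electronic barrier with 1.9 kcal/mol taken off, give or take 1.5 kcal/mol; at least four counted steps in five bear that out. Checked on this step itself: 89.2 kcal/mol from the rule, 89.0 kcal/mol from the calculation, a distance of 0.2 kcal/mol, inside the margin.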